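`O=[S@:1]1[CH2:4][C:8](c2ccc(F)cc2)=[CH:6][CH2:7][O:3]1`

The bonds to be made and broken lie among S1, O3, C4, C6, C7 and C8 in `O=[S@:1]1[CH2:4][C:8](c2ccc(F)cc2)=[CH:6][CH2:7][O:3]1>>O=[S:1]=[O:3].Fc1ccc([C:8](=[CH2:4])[CH:6]=[CH2:7])cc1`. As drawn, from left to right, this step is a retro-hetero-Diels-Alder loss of sulfur dioxide from a sultine to a diene.

What does the reactant look like around these atoms? It is a six-membered ring, closed through S1, C4, C8, C6, C7 and O3 in that order. S1 bears a doubly bonded oxygen outside the ring, besides its single bonds to C4 and O3, and it is a stereocentre as drawn. C4 and C7 are methylene carbons. C8 and C6 share the one carbon-carbon double bond of the ring; C6 bears one hydrogen, and C8 bears a phenyl ring with fluorine para to the point of attachment.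

Which bonds are lost outright? Two bonds break: C4-S1 and C7-O3. Both are ring bonds, and the ring opens into two molecules.

What happens among the atoms that stay bonded? C4-C8 rises to a double bond. C6-C7 rises to a double bond. O3-S1 rises to a double bond. C8-C6 drops to a single bond. None of these four changes joins atoms that were apart in the reactant.

What is new in the products? S1 now has two doubly bonded oxygens and no carbon neighbour, and it is no longer a stereocentre. The four carbons form an open chain with methylene ends at C4 and C7, and the fluorinated phenyl ring stays on C8.

Geometries from B3LYP-D3(BJ)/def2-SVP; on them electronic energies in the gas phase, barriers from the reactant at its lowest located minimum. The path computed for this step runs through the exo saddle point, though the endo one is lower in energy. The barrier of this step: 26.0 kcal/mol at M06-2X/def2-TZVP; 25.2 kcal/mol at ωB97M-V/def2-TZVP; the move, -0.8 kcal/mol. Of its class 105 steps are computed alike: for them that move has a median of -0.4 kcal/mol, and eight of ten lie between -1.0 kcal/mol and +0.3 kcal/mol: this step lies inside that span. A small median move, -0.4 kcal/mol: what counts on a next step of this class computed alike is the allowance, 0.7 kcal/mol around the barrier at M06-2X/def2-TZVP with the median added: it held in eight of ten or more of these steps. On this step itself 26.0 kcal/mol with the median added gives 25.6 kcal/mol, 0.4 kcal/mol from the 25.2 kcal/mol at ωB97M-V/def2-TZVP: within that allowance; taken as it is, the barrier at M06-2X/def2-TZVP misses that at ωB97M-V/def2-TZVP by 0.8 kcal/mol; this step is itself among the 105 steps counted.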